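Look at the reaction as drawn with me: `COC(=O)C[N+:8](=[CH2:7])[O-:2].C1[CH:3]=[CH:6]1>>COC(=O)C[N:8]1[CH2:7][C@H:3]2C[C@H:6]2[O:2]1`. What sits at the atoms that are going to react? Start on the left, with `[CH2:7]=[N+:8]([O-:2])CC(=O)OC`. Its working part is the chain C7, N8, O2. C7 is a bare methylene end, with two hydrogens and no other group. N8 carries the formal positive charge and is double-bonded to C7. It also bears a methylene group, and that methylene carries the ester group, a methyl ester, whose carbonyl carbon is therefore one carbon away from N8. O2 carries the formal negative charge and has N8 as its one neighbour. Now the partner, `[CH:6]1=[CH:3]C1`. What does it bear? C3 and C6 are joined by the double bond, and each has one hydrogen. An unlabelled methylene carbon bridges the two, closing a three-membered ring. Neither C3 nor C6 bears any other group.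

As drawn, from left to right, this step is a 1,3-dipolar cycloaddition of a nitrone to an alkene.

Which bonds have to change? Read the atoms across the arrow. Two bonds form: C7-C3 joins the methylene end of the nitrone to one alkene carbon, and O2-C6 joins the oxygen to the other. C7-N8 drops to a single bond. C3-C6 drops to a single bond as well. N8-O2 is drawn as a single bond on both sides of the arrow.

What has become of the formal charges? The product, `COC(=O)C[N:8]1[CH2:7][C@H:3]2C[C@H:6]2[O:2]1`, is drawn with none, and N8 and O2 are both neutral. Walk around its new ring: N8, C7, C3, C6, O2, and back to N8. The three-membered ring of the partner is still there, and C3 and C6 now belong to both rings, which makes the product bicyclic. Each of these two carbons still has its one hydrogen and is drawn as a stereocentre. C7 has its two hydrogens and is now a ring methylene between N8 and C3. N8 still bears the methylene group with the ester group on it.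

And the structure between these two ends? At the saddle point the reacting atoms form a ring of five atoms, and the shape is endo. A path runs from that saddle point down to both ends.

How far a bond has come means the share that it has made of its change in Wiberg bond order between the path's two ends; energies are electronic, at B3LYP-D3(BJ)/def2-SVP, in the gas phase, counted from the complex of the two partners. The barrier comes to 6.2 kcal/mol, the reaction energy to -50.8 kcal/mol. The saddle point in numbers: C7-C3 2.29 Å (bond order 0.30) and O2-C6 2.23 Å (bond order 0.26). At the saddle point the two forming bonds have come 27% of their way on the mean; its class, 415 steps computed alike, has a median of 39%, with eight of ten from 30% to 42%: this step lies under the lower end of that span. Halved at the median of their reaction energies, -20.9 kcal/mol, these steps show a median of 37% at the saddle points of the more downhill half and of 41% in the other half: in this class the bonds have come less far at the saddle points of the more downhill steps; this step is of the more downhill half. Three classes computed alike, in the order of their median reaction energies, each with that median and with the median of how far the bonds have come at its saddle points: 196 steps of the kind a retro-Diels-Alder loss of dinitrogen from the bicyclic adduct of an azine and an alkene: -35.2 kcal/mol, 39%; this step's own class, 415 steps: -20.9 kcal/mol, 39%; 90 steps of the kind a retro-Diels-Alder loss of an alkyne from a 7-oxanorbornadiene to a furan: +11.2 kcal/mol, 60%.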